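`[H]/[N:3]=[CH:8]/[CH:2](N)[C:9](C)(O)[NH2:1]>>[H]/[N:1]=[C:9](/C)O.N/[CH:2]=[CH:8]\[NH2:3]`

Read off the drawing, the bonds that form or break are these: N1-H1 breaks, C9-C2 breaks and N3-H1 forms. The starting molecule carries an imine group at one end and, at the other, a carbon holding a methyl, a hydroxyl and an amino group; an amino-bearing carbon links the two. It splits into two fragments, an imidic acid and a diaminoethene, and the reacting atoms form a ring of six at the transition state. In the calculation, the product end of the path is one complex in which the product molecules lie side by side.

Reactant end of the path, transition state, product end: in that order, the Wiberg orders (IAO basis, at B3LYP-D3(BJ)/def2-SVP) of the bonds that change: N3-H1 0.00, 0.18, 0.86; N1-H1 0.92, 0.72, 0.05; C9-C2 0.89, 0.22, 0.00; C9-N1 1.00, 1.34, 1.77; C8-C2 1.00, 1.45, 1.78; N3-C8 1.96, 1.48, 1.13.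

C9-C2 is the carbon-carbon bond between the hydroxyl-bearing carbon and the amino-bearing carbon next to it, and N3-H1 joins the imine nitrogen to the hydrogen that comes from the amino group on C9. The computed orders show that of the bonds that form or break, C9-C2, which breaks, has come furthest at the transition state, 76% of its change in bond order, and N3-H1, which forms, least, 21%. The synchronicity at the transition state is 0.55: it is counted only over the bonds that form or break (N3-H1, N1-H1 and C9-C2), not over those that only change their order, and 1 would mean that all of them have gone through the same share of their change in bond order.

In e, and once more in the order reactant end of the path, transition state, product end, the named atoms bear these IAO charges, at B3LYP-D3(BJ)/def2-SVP: H1 0.23, 0.25, 0.25; N1 -0.56, -0.47, -0.54; C9 0.34, 0.40, 0.38; C2 -0.05, -0.19, -0.12; C8 0.04, -0.02, -0.07; N3 -0.43, -0.59, -0.52.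

N3 is the imine nitrogen at the end of the chain, and C2 is the amino-bearing carbon that parts from C9. On these charges, among the named atoms N3 and C2 have become more negative on the way to the transition state, by 0.16 e and 0.14 e, more than any other. The Wiberg orders of an atom's own changing bonds, summed at the reactant end of the path, then at the transition state, then at the product end: N3 (N3-H1 and N3-C8): 1.96, 1.66, 1.99, with its lowest value at the transition state; C2 (C9-C2 and C8-C2): 1.89, 1.67, 1.78, with its lowest value at the transition state.

For the cleavage of C9-C2 with the passage of H1 from N1 to N3, the calculation finds a 33.6 kcal/mol barrier in electronic energy above the minimum at the reactant end of the path at ωB97M-V/def2-TZVP//B3LYP-D3(BJ)/def2-SVP in the gas phase.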